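Notes to self, ring to begin with. At the saddle point of `C[CH2:7][C@H:3](C#N)[O:4][C:5](C)=[O:1]>>C/[CH:7]=[CH:3]/C#N.C[C:5](=[O:4])[OH:1]` the reacting atoms form a ring of six atoms: H7, C7, C3, O4, C5, O1.

Now the drawing, atom by atom. C3 carries the cyano group and O4 of the ester group. C7 is bonded to C3 and carries H7. H7-O1 forms, H7-C7 breaks and C3-O4 breaks. C7-C3 rises to a double bond, O4-C5 rises to a double bond, and C5-O1 drops to a single bond. That leaves `C/C=C/C#N` and `CC(=O)O`.

As drawn, from left to right, this step is an ester pyrolysis (syn elimination of an acid from a carboxylic or carbonic ester).

The saddle point and the minima on both sides were optimised at B3LYP-D3(BJ)/def2-SVP in the gas phase, and each of the other levels here is a single point on those geometries. Open questions: how high is the barrier at the geometry's own level, what does each other level give for the barrier and the reaction energy, and how large is each shift?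

For everything below, unless something else is named, barriers are counted from the reactant at its lowest located minimum and given in electronic energy, in the gas phase, at B3LYP-D3(BJ)/def2-SVP.

The starting value is a 47.8 kcal/mol barrier in electronic energy above the reactant at its lowest located minimum at B3LYP-D3(BJ)/def2-SVP in the gas phase. For the two sides the calculation has a reaction energy of 12.8 kcal/mol in electronic energy between the separate, relaxed molecules of the two sides at B3LYP-D3(BJ)/def2-SVP in the gas phase.

Basis sets next, with the functional unchanged. One single point brings a 47.2 kcal/mol barrier in electronic energy above the reactant at its lowest located minimum at B3LYP-D3(BJ)/def2-TZVP//B3LYP-D3(BJ)/def2-SVP in the gas phase. Its two sides come out at a reaction energy of 7.6 kcal/mol in electronic energy between the separate, relaxed molecules of the two sides at B3LYP-D3(BJ)/def2-TZVP//B3LYP-D3(BJ)/def2-SVP in the gas phase. What is the shift? Set beside the starting value, in electronic energy in the gas phase, the change from B3LYP-D3(BJ)/def2-SVP to B3LYP-D3(BJ)/def2-TZVP//B3LYP-D3(BJ)/def2-SVP moves the barrier, counted from the reactant at its lowest located minimum, by 0.6 kcal/mol: the two values count as about the same.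

Another basis set brings a 50.1 kcal/mol barrier in electronic energy above the reactant at its lowest located minimum at B3LYP-D3(BJ)/6-31G(d)//B3LYP-D3(BJ)/def2-SVP in the gas phase. Its two sides come out at a reaction energy of 15.7 kcal/mol in electronic energy between the separate, relaxed molecules of the two sides at B3LYP-D3(BJ)/6-31G(d)//B3LYP-D3(BJ)/def2-SVP in the gas phase. And the shift here? For this entry, in electronic energy in the gas phase, the change from B3LYP-D3(BJ)/def2-SVP to B3LYP-D3(BJ)/6-31G(d)//B3LYP-D3(BJ)/def2-SVP raises the barrier, counted from the reactant at its lowest located minimum, by 2.3 kcal/mol.

Now the other functionals, one after another. The next entry is a 50.3 kcal/mol barrier in electronic energy above the reactant at its lowest located minimum at B3LYP/6-31G(d)//B3LYP-D3(BJ)/def2-SVP in the gas phase. Beside it in my notes goes a reaction energy of 11.1 kcal/mol in electronic energy between the separate, relaxed molecules of the two sides at B3LYP/6-31G(d)//B3LYP-D3(BJ)/def2-SVP in the gas phase. How large is this shift? For this entry too, in electronic energy in the gas phase, the change from B3LYP-D3(BJ)/def2-SVP to B3LYP/6-31G(d)//B3LYP-D3(BJ)/def2-SVP raises the barrier, counted from the reactant at its lowest located minimum, by 2.5 kcal/mol.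

The remaining entry is a 53.1 kcal/mol barrier in electronic energy above the reactant at its lowest located minimum at ωB97X-D/6-311+G(d,p)//B3LYP-D3(BJ)/def2-SVP in the gas phase. Beside it goes a reaction energy of 10.5 kcal/mol in electronic energy between the separate, relaxed molecules of the two sides at ωB97X-D/6-311+G(d,p)//B3LYP-D3(BJ)/def2-SVP in the gas phase. And the shift for this one? To close the list, in electronic energy in the gas phase, the change from B3LYP-D3(BJ)/def2-SVP to ωB97X-D/6-311+G(d,p)//B3LYP-D3(BJ)/def2-SVP raises the barrier, counted from the reactant at its lowest located minimum, by 5.3 kcal/mol.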